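`CO[c:3]1o[cH:1][cH:2][cH:5]1.C/[N:9]=[CH:8]/C1CC1`

Both reactions begin from the same furan, `CO[c:3]1o[cH:1][cH:2][cH:5]1`, with a methoxy group on C3 and a hydrogen on each of C1, C2 and C5. Its partner in both is an imine with a methyl group on N9 and one hydrogen on C8. Two bonds form in the same step, C1-C8 and C3-N9. In the drawn products C2-C5 rises to a double bond, while C1-C2, C5-C3 and C8-N9 each drop to a single bond.

The one change sits on C8, an atom that gains a bond. In `C/[N:9]=[CH:8]/C1CC1` that carbon bears a three-membered carbon ring. In `C/[N:9]=[CH:8]/C1OCCO1` it bears a five-membered ring with two oxygen atoms, attached through the carbon between them. What does the group on C8 do to the barrier? And what does it do at the transition state to C1-C8, the bond formed at that very atom, and then to C3-N9 at the other end of the imine?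

Energies come next: here the level is ωB97M-V/def2-TZVP//B3LYP-D3(BJ)/def2-SVP in the gas phase, energies are told in electronic energy and a barrier is measured from the separated molecules, save where something else is named. In the calculation, from the cyclopropyl member to the 1,3-dioxolan-2-yl member the barrier in electronic energy above the separated molecules at ωB97M-V/def2-TZVP//B3LYP-D3(BJ)/def2-SVP in the gas phase goes down by 4.7 kcal/mol, from 22.5 kcal/mol to 17.8 kcal/mol.

Each transition state has its reacting atoms in a ring of six atoms and is exo. By bond order is meant the Wiberg bond order in the IAO basis, by charge the IAO charge, at B3LYP-D3(BJ)/def2-SVP. How far has C1-C8 come in each member, how far C3-N9, and what charge sits on C8, C1, N9 and C3? In the optimised structures, the two members are about the same in the mean share of their change in bond order that the two forming bonds have made, the charge on C1, the charge on C3, the charge on C8 and the charge on N9, all at the transition state. As for the place of the saddle point on the path, the transition state is central in both members. How evenly do the two new bonds change? The cyclopropyl member shows a synchronicity of 0.85 at the transition state of the cyclopropyl member, and the 1,3-dioxolan-2-yl member shows a synchronicity of 0.80 at the transition state of the 1,3-dioxolan-2-yl member.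

Where does each step end? The cyclopropyl member closes to `CO[C@:3]12[CH:5]=[CH:2][C@H:1](O1)[C@H:8](C1CC1)[N:9]2C`, the 1,3-dioxolan-2-yl member to `CO[C@:3]12[CH:5]=[CH:2][C@H:1](O1)[C@H:8](C1OCCO1)[N:9]2C`, each with the ring oxygen bridging C1 and C3. For these end points, the reaction energy in electronic energy between the separate, relaxed molecules of the two sides at ωB97M-V/def2-TZVP//B3LYP-D3(BJ)/def2-SVP in the gas phase for the cyclopropyl member, -9.0 kcal/mol, is higher than that for the 1,3-dioxolan-2-yl member, -14.1 kcal/mol. Last comes the comparison at the method that supplied the geometries, where the barrier in electronic energy above the separated molecules at B3LYP-D3(BJ)/def2-SVP in the gas phase for the cyclopropyl member, 19.4 kcal/mol, is higher than that for the 1,3-dioxolan-2-yl member, 13.6 kcal/mol.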